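`[CH:8]#[N+:9][NH-:1].COC[CH:5]=[CH2:3]`

Let me run this one slowly, atom by atom. The ring in which the bonds change has five atoms: N1, N9, C8, C3, C5. Three of them come from `[CH:8]#[N+:9][NH-:1]`. There C8 is a terminal carbon with one hydrogen, N9 carries the formal positive charge, and N1 carries the formal negative charge and one hydrogen. The other two come from `COC[CH:5]=[CH2:3]`. C3 is the methylene end of the alkene. C5 bears the methoxymethyl group.

The product is `COC[C@H:5]1[NH:1][N:9]=[CH:8][CH2:3]1`. I read the changes off the drawings. C8-C3 forms. N1-C5 forms. C8-N9 is drawn triple at the start and double in the product. C3-C5 drops to a single bond. That closes a five-membered ring with the methoxymethyl group on the carbon next to the ring nitrogen that holds the hydrogen. I commit to that connectivity and move on.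

Now my questions. Where do the two ends stand at the start of the stretch in which the bonds change? Where on that stretch does the transition state lie? Do the two new bonds change in one stage or in two? Which of them has come further at the saddle point? How high is the barrier?

I need conventions to read any number. For the energies, the level is B3LYP-D3(BJ)/def2-SVP in the gas phase and the energies are given in electronic energy, unless something else is named; a barrier is counted from the complex of the two partners. For the rest, the charges are IAO charges and the bond orders are of Wiberg's kind, in the IAO basis.

I start at the reactant end and look at the two gaps, carbon to carbon and nitrogen to carbon. In the computed path, 3% into the stretch of the path in which the bonds change, the electronic energy at B3LYP-D3(BJ)/def2-SVP in the gas phase stands at 4.6 kcal/mol above the complex of the two partners; C8-C3 is 2.74 Å long (bond order 0.06), N1-C5 is 2.72 Å long (0.05).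

Next I want the top of the path. The calculation finds that the transition state lies at 34% of the stretch of the path in which the bonds change. Judged by how far the bond changes have come, the transition state is early.

What about the two new bonds there? By the computed bond orders, at the transition state, C8-C3 and N1-C5 are about equally far along. And the shape of the whole change is settled too: along the path the bonds change in one stage.

I go past the saddle point and look at the same two gaps again, on the product side of the top. Here, 48% into the stretch of the path in which the bonds change, the electronic energy at B3LYP-D3(BJ)/def2-SVP in the gas phase stands at 5.9 kcal/mol above the complex of the two partners; C8-C3 is 2.12 Å long (bond order 0.48), N1-C5 is 2.30 Å long (0.37).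

That point stands close to the middle of the stretch. Where does each new bond reach its own midpoint? For the carbon-carbon bond, C8-C3 is half changed at 50% of the stretch of the path in which the bonds change. For the nitrogen-carbon bond, N1-C5 is half changed at 57% of that stretch.

One question is left, the height of the climb. The path's own geometry level yields an 8.7 kcal/mol barrier in electronic energy above the complex of the two partners at B3LYP-D3(BJ)/def2-SVP in the gas phase. Single points on the same geometries yield a 10.5 kcal/mol barrier in electronic energy above the complex of the two partners at ωB97M-V/def2-TZVP//B3LYP-D3(BJ)/def2-SVP in the gas phase.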